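I start at the reactant end, with every bond still as drawn. One partner is `[C-:2]#[O+:4]`, a carbon C2 joined to an oxygen O4. The other is `CN[CH:7]([NH:3]C)[CH3:1]`. Here C7 carries two methylamino groups and the methyl carbon C1. N3 is the nitrogen of one of those groups. H1 is a hydrogen on C1.

Now the product end. I read `CN[CH:7]=[CH2:1]` and `C[NH:3][CH:2]=[O:4]`. N3 has left C7 and sits on C2. H1 has left C1 and sits on C2 as well. So I write down the list. C2-N3 forms. C2-H1 forms. N3-C7 breaks. H1-C1 breaks. In the drawing, C7-C1 rises to a double bond. In the drawing, C2-O4 goes from triple to double. The atoms C2, N3, C7, C1 and H1 close a ring of five at the transition state. O4 hangs outside it.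

My questions are these. Where on the path does the transition state lie? Do the four bonds change as one, or does the nitrogen pair move apart from the hydrogen pair? How high is the barrier?

I fix my terms. For what follows, by bond order is meant the Wiberg bond order in the IAO basis, by charge the IAO charge. For the energies, the level is B3LYP-D3(BJ)/def2-SVP in the gas phase and the energies are given in electronic energy, unless something else is named; a barrier is counted from the complex of the two partners.

I walk into the middle of the path. I look at N3 there, caught between C7 and C2, and at H1 on C1. The calculation finds that at 50% of the stretch of the path in which the bonds change the electronic energy at B3LYP-D3(BJ)/def2-SVP in the gas phase is 47.4 kcal/mol above the complex of the two partners, with C2-H1 at 1.97 Å (bond order 0.08), C2-N3 at 1.75 Å (0.62), H1-C1 at 1.12 Å (0.84), N3-C7 at 1.99 Å (0.58).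

Next I want the top. On its place, the transition state lies at 71% of the stretch of the path in which the bonds change. I step just past it and look at the same four bonds again, with my eye on H1 this time. There, at 74% of the stretch of the path in which the bonds change the electronic energy at B3LYP-D3(BJ)/def2-SVP in the gas phase is 55.9 kcal/mol above the complex of the two partners, with C2-H1 at 1.70 Å (bond order 0.27), C2-N3 at 1.51 Å (0.95), H1-C1 at 1.22 Å (0.63), N3-C7 at 2.28 Å (0.23).

Now the sequence. I take the nitrogen side against the hydrogen side. On the forming bonds, along the path C2-H1 lags behind C2-N3. On the breaking bonds, along the path N3-C7 changes before H1-C1. What of the two bonds to H1 among themselves? The computed path shows that along the path H1-C1 and C2-H1 change together. Does that split the path into parts? In the calculation, along the path the bonds change in one stage.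

The height is what remains. The path's own top gives a barrier in electronic energy above the complex of the two partners at B3LYP-D3(BJ)/def2-SVP in the gas phase that comes to 56.2 kcal/mol. The second level, on the same geometry, yields a barrier in electronic energy above the complex of the two partners at ωB97M-V/def2-TZVP//B3LYP-D3(BJ)/def2-SVP in the gas phase that comes to 67.2 kcal/mol.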